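What did the forecaster have in hand? Only the drawn structures, the list of bonds that change, and the question asked. No energy, no length, no optimised geometry. I start from the same place.

I read the reaction as drawn: `C[C:1]1(C)NC(N)[C:9]1=O.[OH2:7]>>C[CH:1](C)NC(N)[C:9](=O)[OH:7]`. To fix the names, partner A is `[OH2:7]`, which bears H7 and O7, and partner B is `C[C:1]1(C)NC(N)[C:9]1=O`, which bears C1 and C9. Partner B is a four-membered ring. C1 carries two methyl groups and the ring nitrogen. C9 is the carbonyl carbon next to it. C1-C9 breaks, and the ring opens. O7-H7 breaks as well. C9-O7 forms, which gives the acid group of `C[CH:1](C)NC(N)[C:9](=O)[OH:7]`. C1-H7 forms, which leaves C1 with a hydrogen. At the saddle point the reacting atoms close a ring of four atoms.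

Now the reasoning from the structures alone. The forecaster reasoned that four bond changes in so tight a ring should overlap poorly and should cost a great deal. It thought that a small ring would let C1-C9 stretch at a reduced price. It reasoned that the carbonyl oxygen could take up electron density as O7 comes in, so that the carbon-oxygen bond should be the more developed of the two new bonds. The hydrogen was expected to find little help at C1 until its new bond had largely formed. The forecaster judged that the energy released would pull the saddle point toward the reactant side, but that transfers through four centres should sit near the middle of the path. The guessed position was therefore the middle.

I turn to the calculation, geometry before energy. I take the new carbon-oxygen bond to begin with. The optimised saddle point has a C9-O7 distance of 1.67 Å at the transition state. The forecast of 1.65 Å for C9-O7 is 0.02 Å shorter than the calculated value and counts as a hit. Next the hydrogen. The same structure has a C1-H7 distance of 1.61 Å. On this length, the forecast of 1.45 Å for C1-H7 is 0.16 Å shorter than the calculated value. The two bonds that break stand at an O7-H7 distance of 1.13 Å and a C1-C9 distance of 2.14 Å. What moves in the imaginary mode? The saddle point carries a single imaginary frequency of 1325i cm-1, and C1-H7 makes up 60% of the stretching of the four forming and breaking bonds in the imaginary mode.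

How far has each bond come? One convention is needed: charges are IAO charges and bond orders are Wiberg bond orders in the IAO basis, at B3LYP-D3(BJ)/def2-SVP. For the ring bond, C1-C9 has made 66% of its change in bond order at the transition state. For the new bond at the carbonyl carbon, C9-O7 has made 51% of its change in bond order. For the two bonds to hydrogen, O7-H7 has made 38% of its change in bond order, and C1-H7 has made 27% of its change in bond order. I also note that on average the four forming and breaking bonds stand at 46% of their change in bond order. As to where the saddle point lies, the blind forecast that the transition state would be central holds: this is a central transition state.

The energy remains. A word on bookkeeping: what follows is electronic energy at ωB97M-V/def2-TZVP on geometries from B3LYP-D3(BJ)/def2-SVP in the gas phase wherever nothing else is named, with each barrier counted from the complex of the two partners. The step ends with a -24.9 kcal/mol reaction energy in electronic energy between the minima at the two ends of the path at ωB97M-V/def2-TZVP//B3LYP-D3(BJ)/def2-SVP in the gas phase. The geometry level itself has a barrier of 55.9 kcal/mol in electronic energy above the complex of the two partners at B3LYP-D3(BJ)/def2-SVP in the gas phase. The climb comes out as a barrier of 61.7 kcal/mol in electronic energy above the complex of the two partners at ωB97M-V/def2-TZVP//B3LYP-D3(BJ)/def2-SVP in the gas phase. The blind forecast of 55.0 kcal/mol for the barrier in electronic energy above the complex of the two partners at ωB97M-V/def2-TZVP//B3LYP-D3(BJ)/def2-SVP in the gas phase lies 6.7 kcal/mol under the calculated value.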